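`CC[C@@H:2]([CH:1]=[CH2:5])[O:4][C:6](C)=[CH2:8]`

Study notes, read off the structures. The reactant has one oxygen, O4, between two carbons. On one side sits C2, a stereocentre as drawn, which bears a hydrogen, an ethyl group and a vinyl group made up of C1 and its methylene end C5. On the other side sits C6, which bears a methyl group and is double-bonded to a second methylene end, C8. The step as drawn: `CC[C@@H:2]([CH:1]=[CH2:5])[O:4][C:6](C)=[CH2:8]>>CC/[CH:2]=[CH:1]/[CH2:5][CH2:8][C:6](C)=[O:4]`. As drawn, from left to right, this step is a Claisen-type [3,3]-sigmatropic rearrangement of an allyl vinyl or allyl aryl ether, sulfide or amine.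

Along the chain of reacting atoms run C5, C1, C2, O4, C6 and C8. Both ends of this chain are carbon-carbon double bonds, C1-C5 and C8-C6, and the O4-C2 bond sits in its middle. The two methylene ends are the atoms that join: C8-C5 forms, a new carbon-carbon bond, and O4-C2 breaks. C6-O4 rises to a double bond, and C2-C1 rises to a double bond. C8-C6 drops to a single bond, and C1-C5 drops to a single bond. The ethyl and methyl groups stay on their atoms. At the saddle point the reacting atoms form a ring of six atoms, in a boat shape.

The product is an open-chain ketone with one alkene. C6 is now a carbonyl carbon, with O4 as its oxygen. C2 no longer bears oxygen and is no longer a stereocentre; its ethyl group and the C5 methylene stand trans across the new alkene as drawn.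

Both barriers are electronic energies in the gas phase, counted from the reactant at its lowest located minimum, on geometries from B3LYP-D3(BJ)/def2-SVP. -2.1 kcal/mol: by so much this step's barrier moves from B3LYP/def2-SVP, 30.2 kcal/mol, to B3LYP-D3(BJ)/def2-SVP, 28.1 kcal/mol. Among the 2,091 steps of its class computed alike the median move is -3.3 kcal/mol; between -5.2 kcal/mol and -1.6 kcal/mol lie eight of ten: this step lies inside that span. Add the class's median to a barrier at B3LYP/def2-SVP: in eight of ten or more of these steps the sum lay within 1.9 kcal/mol of the barrier at B3LYP-D3(BJ)/def2-SVP; on a next step of the class allow for as much. Held against this step: the sum, 26.9 kcal/mol, lies 1.2 kcal/mol from the barrier at B3LYP-D3(BJ)/def2-SVP, 28.1 kcal/mol: inside the allowance.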